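What happens in this step, bond by bond, and which groups stand at the atoms that react?

Let us begin with the drawing, `CC(C)(C)[N+:3](=[CH2:6])[O-:1].COC[C:7]#[CH:4]>>COC[C:7]1=[CH:4][O:1][N:3](C(C)(C)C)[CH2:6]1`, and read the groups off it. The step drawn here, read from left to right, is a 1,3-dipolar cycloaddition of a nitrone to an alkyne. In the nitrone, the methylene carbon C6 is double-bonded to N3, and N3 is single-bonded to O1. N3 bears a formal positive charge and a tert-butyl group, O1 bears a formal negative charge, and C6 bears two hydrogens. The alkyne has its triple bond between C7 and C4. C4 is the terminal carbon and bears one hydrogen. C7 bears a methoxymethyl group, whose methylene stands between C7 and the ether oxygen. Two bonds form: C6-C7 joins the methylene end of the nitrone to the substituted alkyne carbon, and O1-C4 joins the nitrone oxygen to the terminal carbon. C6-N3 drops to a single bond, and C7-C4 becomes a double bond. The product is a five-membered ring with no formal charge on N3 or O1.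

Barriers are heights above the separated molecules; one level serves throughout, B3LYP-D3(BJ)/def2-SVP, and the energies are electronic; a solvent model enters by single points alone, on the geometries optimised in the gas phase. This step has a barrier of 6.6 kcal/mol in the gas phase and one of 8.6 kcal/mol in a conductor-like polarizable continuum model of toluene, and the shift is +2.0 kcal/mol. Looking at all 474 counted steps of this class, a median shift of +2.1 kcal/mol is found, and a span of +1.3 kcal/mol to +2.7 kcal/mol for eight of ten; this step belongs to those counted and lies within that span. For a further step that belongs to this class, its barrier in the gas phase plus 2.1 kcal/mol stands for the one in the conductor-like model of toluene; the margin on that is 0.8 kcal/mol, the span's greatest distance from the median; the margin tells how well the one medium's barrier can stand in for the other's, nothing on the continuum model's accuracy. For the step at hand, 6.6 kcal/mol plus 2.1 kcal/mol gives 8.7 kcal/mol, beside 8.6 kcal/mol computed in the conductor-like model of toluene, a distance of 0.1 kcal/mol, inside the margin; with nothing added the gap would be 2.0 kcal/mol.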